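The bonds to be made in `C/[N:7]=[CH:5]/C.N/[N:4]=[CH:9]\N>>C[N:7]1[CH:9](N)[N:4](N)[CH:5]1C` are C5-N4 and N7-C9. The steps of its class are taken from two public data sets and computed anew: those in which the same pattern of bonds between the same elements forms, breaks and changes in order. One molecule, `C/[CH:5]=[N:7]/C`, is an imine, and its double bond joins N7 to C5. N7 bears a methyl group, and C5 bears a methyl group and one hydrogen. The other molecule, `N/[CH:9]=[N:4]\N`, also holds one carbon-nitrogen double bond, here between N4 and C9. N4 bears an amino group through a nitrogen-nitrogen bond, and C9 bears a second amino group and one hydrogen. Each molecule thus brings one carbon and one nitrogen to the reaction, and neither contains a ring as drawn. Each new bond joins the carbon of one double bond to the nitrogen of the other: C5 bonds to N4, and C9 bonds to N7. C5-N7 drops to a single bond, and C9-N4 drops to a single bond. C5 and N7 stay joined, and C9 and N4 stay joined. No hydrogen passes from one molecule to the other, no atom leaves, and no bond to a methyl or amino group changes. All three structures are drawn without formal charges. At the saddle point the reacting atoms C5, N4, C9 and N7 form a ring of four atoms. The product, `C[CH:5]1[N:7](C)[CH:9](N)[N:4]1N`, holds a four-membered ring in which two carbons alternate with two nitrogens, closed by the two new bonds. C5 and C9 each now bear two ring nitrogens, and N4 and N7 each bear two ring carbons. On geometries from B3LYP-D3(BJ)/def2-SVP throughout: electronic energies in the gas phase, with barriers from the separated molecules. The barrier of this step: 45.7 kcal/mol at M06-2X/def2-TZVP; 44.4 kcal/mol at ωB97M-V/def2-TZVP; the move, -1.3 kcal/mol. Among the 31 steps of its class computed alike the median move is -1.2 kcal/mol; between -1.6 kcal/mol and -0.9 kcal/mol lie eight of ten: this step lies inside that span. For a next step of this class computed alike: add the class's median to the barrier at M06-2X/def2-TZVP and allow for 0.4 kcal/mol: in eight of ten or more of these steps the sum lay that near the barrier at ωB97M-V/def2-TZVP. For this step too the sum came within the allowance: 44.5 kcal/mol, 0.1 kcal/mol from its barrier at ωB97M-V/def2-TZVP; without the median added the miss is 1.3 kcal/mol; this step is one of the 31 steps counted.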